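Start with me at the reactant end of the path, where every bond is still as drawn. You are looking at `C[C:8](C)=[N:3][CH:1]1[O:9][C:5]1(C)[CH2:7]C`. Find the ring of three atoms: C1, O9 and C5. C1 carries a hydrogen and the nitrogen N3, and N3 is doubly bonded to C8, which bears two methyl groups. C5 carries a methyl group and an ethyl group, and the methylene carbon of that ethyl group is C7.

Now look at where you are going: `C[C:8](C)(/[N:3]=[CH:1]\[C:5](C)=[O:9])[CH2:7]C`. What has to happen to get there? The ethyl group leaves C5 and ends up on C8. In labels, C7-C5 breaks and C8-C7 forms. The small ring opens as well: C1-O9 breaks. Around these three changes the double bonds shift. C5-O9 rises to a double bond, C1-N3 rises to a double bond, and C8-N3 drops to a single bond. Trace the reacting atoms in turn, C8, N3, C1, C5 and C7, with O9 bridging C1 and C5. At the transition state the reacting atoms form a ring of six.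

That leaves you with questions the drawing cannot settle. Do the ring opening and the move of the ethyl group go hand in hand, or one after the other? Where on the path does the transition state lie? How high is it?

Two conventions, then we walk. On bonds, by bond order is meant the Wiberg bond order in the IAO basis. On energies, unless something else is named, an energy here is an electronic energy at B3LYP-D3(BJ)/def2-SVP in the gas phase, and a barrier is counted from the minimum at the reactant end of the path.

Stop at a point in the opening part of the path and look at all three bonds, the ring bond to oxygen as well as the two bonds of C7. There, 26% into the stretch of the path in which the bonds change, the electronic energy at B3LYP-D3(BJ)/def2-SVP in the gas phase stands at 31.5 kcal/mol above the minimum at the reactant end of the path; C8-C7 is 2.79 Å long (bond order 0.01), C7-C5 is 1.56 Å long (0.95), C1-O9 is 1.97 Å long (0.45).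

How do the changes at C7 stand in sequence to the ring opening? On the sequence the calculation is plain: along the path C7-C5 lags behind C1-O9. And the new bond to C8? Here too, along the path C8-C7 lags behind C1-O9.

What do you look at next? Keep your eye on C7, the carbon that travels, and on its two distances, one to C5 and one to C8. Walk on to the top of the profile. Where is it? In the calculation the transition state comes at 65% of the stretch of the path in which the bonds change. Now read the molecule at that place: 65% into the stretch of the path in which the bonds change, the electronic energy at B3LYP-D3(BJ)/def2-SVP in the gas phase stands at 62.2 kcal/mol above the minimum at the reactant end of the path; C8-C7 is 2.43 Å long (bond order 0.29), C7-C5 is 2.07 Å long (0.49), C1-O9 is 2.26 Å long (0.14).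

So how high is the climb? The path itself shows a barrier of 62.2 kcal/mol in electronic energy above the minimum at the reactant end of the path at B3LYP-D3(BJ)/def2-SVP in the gas phase. On the same geometries, a second energy evaluation yields a barrier of 70.3 kcal/mol in electronic energy above the minimum at the reactant end of the path at ωB97M-V/def2-TZVP//B3LYP-D3(BJ)/def2-SVP in the gas phase.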